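`[CoH:5]<-1(<-[C-]#[O+])(<-[CH:4](=[CH2:1]1)CSc1sc(nn1)NC(Nc1ccc(cc1)Br)=S)(<-[P:3](C)(C)C)<-[C-]#[O+]`

Both sides of the step keep the side chain on C4, a thioether leading to a thiadiazole ring that ends in a bromophenyl thiourea: `[CoH:5]<-1(<-[C-]#[O+])(<-[CH:4](=[CH2:1]1)CSc1sc(nn1)NC(Nc1ccc(cc1)Br)=S)(<-[P:3](C)(C)C)<-[C-]#[O+]>>[Co:5](<-[C-]#[O+])([C@H:4]([CH3:1])CSc1sc(nn1)NC(=S)Nc1ccc(Br)cc1)(<-[C-]#[O+])<-[P:3](C)(C)C`. The step is a hydride shift from cobalt to the end carbon of a bound alkene. An arrow marks a ligand atom that lends electrons to the metal, and arrows from neighbouring carbons stand for one side-on hold. At the start Co5 carries trimethylphosphine and two carbon monoxide ligands. Beside these, Co5 holds H5 and an alkene, which joins C1, a terminal methylene carbon, to C4, the carbon carrying the side chain. C1-H5 forms while Co5-H5 and Co5-C1 turn into an agostic contact. On the product side, C4 remains bonded to Co5 as an alkyl carbon, and C1 has become a methyl group. What remains between the metal and the moved hydrogen? It is not drawn, but at the end H5 and C1 are still held by Co5, an agostic contact. This is one step of the cycle, from a complex taken as already formed. Which spin state does the complex take? The complex was computed as a singlet throughout. How many arrangements of the ligands enter the account? One arrangement of the ligands was computed. Does any further site of the molecule enter? No other reactive group of the molecule was tried. OrbMol v2 (a neural network potential) yielded energies and structures; OrbMol v2 imitates ωB97M-V/def2-TZVPD, and a small network taught at that level on similar steps corrected both geometries and energies. Where does P3 stand relative to H5? On Co5, P3 starts opposite H5, and at the end it stands beside H5. How does the alkene lie in the starting form? At the start the alkene lies across the line from Co5 to H5, so its turn is part of the climb. The contacts to the metal come first. Co5-H5 passes from 1.46 Å through 1.49 Å at the top of the barrier to 1.77 Å. Co5-C1 is 2.05 Å in the starting form, 2.10 Å at the top of the barrier and 2.22 Å in the final form. The carbon framework and the new bond to hydrogen follow. At the top of the barrier C1-H5 is 1.65 Å, in the final form 1.16 Å. In the starting form C4-C1 is 1.40 Å, at the top of the barrier 1.40 Å, in the final form 1.50 Å. Co5-C4 passes from 2.06 Å at the top of the barrier to 1.95 Å in the final form. Two angles describe the path of the moving hydrogen. At the top of the barrier the angle C4-Co5-H5 comes to 88°, and at the top of the barrier the angle Co5-H5-C1 comes to 84°. The energies come last. Barriers count from the first minimum, in gas-phase electronic energy. The step climbs a 9.1 kcal/mol barrier. A single starting conformer underlies the barrier. End minus start comes to 0.7 kcal/mol, and the two count as level. Electronic energies include no zero-point energy, while a hydrogen moves in this step. The calculation did not choose which carbon ends on cobalt; the drawing set it.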